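`[Au+:6]<-1(<-[C:4](c2cc(-c3ccc(C=C)cc3)cc(c2[NH2:5])NC(=[O:1])c2ccccc2)#[C:3]1C)<-[P:7](C(C)C)(C(C)C)C(C)C`

Our organic partner is an aryl alkyne, held side-on at C4 and C3 by the gold cation Au6. `[Au+:6]<-1(<-[C:4](c2cc(-c3ccc(C=C)cc3)cc(c2[NH2:5])NC(=[O:1])c2ccccc2)#[C:3]1C)<-[P:7](C(C)C)(C(C)C)C(C)C>>[Au:6]([C:4]1c2c(c(NC(c3ccccc3)=[O:1])cc(-c3ccc(cc3)C=C)c2)[NH2+:5][C:3]=1C)<-[P:7](C(C)C)(C(C)C)C(C)C`. In the starting complex Au6 bears triisopropylphosphine. Both energies and geometries were taken from a neural network potential named OrbMol v2. C4 sits on the aryl ring and C3 carries a methyl group. The neighbouring ring carbon holds the amine N5, which bears H5, and the next ring carbon holds a benzamide nitrogen, whose carbonyl oxygen is O1. A vinylphenyl group sits further round the ring. What happens here is the attack of an ortho heteroatom on an aryl alkyne bound to gold. By the drawing, C3-N5 forms while Au6-C3 breaks. The new bond closes a five-membered ring, an indole frame with Au6 on C4 and the methyl group on C3, and N5 keeps H5 along with its other hydrogen. The complex bears a single positive charge, and the counterion was left out.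

The drawing leaves several things open. How far apart are C3 and N5 at the top of the step? How early does Au6 let go of C3, and does it tighten on C4? Does the phosphine stay in line and in place? What becomes of the alkyne? Does H5 stay in touch with O1?

At the transition state C3-N5 is 2.39 Å, in the product form 1.50 Å. Au6-C3 passes from 2.32 Å in the reactant form to 2.70 Å in the transition structure and to 3.08 Å in the product form. Au6-C4 measures 2.12 Å at the transition state, against 2.30 Å in the reactant form and 2.06 Å in the product form. At the transition state the angle P7-Au6-C4 is 172°, in the product form 178°. Au6-P7 is 2.31 Å in the transition state, against 2.30 Å in the reactant form and 2.32 Å in the product form. C4-C3 is 1.23 Å in the reactant form, 1.25 Å in the transition structure and 1.34 Å in the product form. The angle Au6-C4-C3 goes from 75° through 104° at the saddle point to 129°. H5···O1 is 1.9 Å in the reactant form, 1.9 Å in the transition structure and 1.7 Å in the product form.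

Now the energies. OrbMol v2 was fitted to ωB97M-V/def2-TZVPD; a small network taught at that level on like steps corrected the electronic energies. The electronic energies hold no zero-point energy. Gas-phase electronic energy is meant, measured from the first minimum. The ring closure has a 12.2 kcal/mol barrier. A single initial conformer lies behind the barrier. The end lies 15.0 kcal/mol below the start. The indole complex has a barrier of 27.2 kcal/mol for the way back.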